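A: This drawing alone is what the forecaster had to go on: `COC(=O)c1ccc([S@:2](=[O:5])[S:7][CH:6](C)C)cc1>>COC(=O)c1ccc([S:2][OH:5])cc1.C[C:6](C)=[S:7]`. The forecaster thought of the sulfinyl oxygen O5 as an internal base. It pictured O5 pulling H6 off C6 through a cyclic arrangement.

B: Before the reasoning goes further, what does the drawing itself contain?

A: S2 carries the ring with the ester group and is double-bonded to O5. S2 is also singly bonded to S7, and S7 is bonded to C6. C6 holds two methyl groups and H6. On the right, the former H6 is bonded to O5 in one molecule, and C6 is double-bonded to S7 in the other. H6-O5 forms, while H6-C6 and S7-S2 break, S2-O5 drops to a single bond, and C6-S7 rises to a double bond.

The step drawn here, read from left to right, is a syn elimination of a thiosulfinate over five centres, giving a thiocarbonyl compound and a sulfenic acid.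

B: Then how did the forecaster reach a barrier from that?

A: It weighed points on both sides. The forecaster reasoned that S7-S2 would be weak next to a carbon-sulfur bond and could stretch at small cost. It expected any negative charge gathering on S2 to be shared with O5 and spread into the ring. The forecaster thought the two methyl groups should help the growing carbon-sulfur double bond.

B: And what would count against it?

A: The forecaster argued that the new carbon-sulfur pi bond would be weaker than that of an alkene. It reasoned that the driving force should stay limited. The forecaster concluded that the barrier should come from a balance of these points, and it named one value.

B: What would the transition state look like in that picture?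

A: The forecaster expected a clear stretch of H6-C6 as the hydrogen moved across. It assumed that the weak S7-S2 bond should be stretched a good deal as well, and it named a length for each. For the structure as a whole, the forecaster expected a central transition state, roughly midway between reactant and products.

B: Turn to the calculation, and begin with the saddle point. What kind of motion crosses it?

A: The optimised structure has a single imaginary frequency of 1270i cm-1. H6-O5 makes up 49% of the stretching of the three forming and breaking bonds in the imaginary mode, and H6-C6 makes up 51% of the stretching of the three forming and breaking bonds in the imaginary mode.

B: And the sulfur-sulfur bond in that motion?

A: S7-S2 makes up 0% of the stretching of the three forming and breaking bonds in the imaginary mode.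

B: Then take the lengths one bond at a time, with the carbon-hydrogen bond to begin.

A: The computed path has H6-C6 at 1.10 Å at the reactant end of the path and H6-C6 at 1.34 Å at the transition state. The forecast of 1.35 Å for H6-C6 turned out 0.01 Å too long, which counts as a hit.

B: The sulfur-sulfur bond next.

A: Here the path holds S7-S2 at 2.20 Å at the reactant end of the path and S7-S2 at 2.63 Å at the transition state. As for that distance, the forecast of 2.70 Å for S7-S2 turned out 0.07 Å too long, which counts as a hit.

B: What about the bond that is forming on the oxygen?

A: The saddle point has H6-O5 at 1.25 Å, set against H6-O5 at 0.99 Å at the product end of the path.

B: What do you use to describe the bonding beyond distances?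

A: Here the charges are IAO charges and the bond orders are of Wiberg's kind, in the IAO basis, at B3LYP-D3(BJ)/def2-SVP. The saddle point carries H6-O5 with a bond order of 0.43 at the transition state, H6-C6 with a bond order of 0.44 and S7-S2 with a bond order of 0.37. Beside these stands C6-S7 with a bond order of 1.33. Comparing the two breaking bonds, the bond order of H6-C6 at the transition state, 0.44, is larger than that of S7-S2, 0.37.

B: Put those on a scale from reactant to product. How far has each come?

A: H6-O5 has covered 54% of the way to its product bond order at the transition state, and H6-C6 has covered 52% of the way to its product bond order. S7-S2 has covered 52% of the way to its product bond order. The three forming and breaking bonds have made 52% of their change in bond order on average. The structure has a synchronicity of 0.99 at the transition state, and at the transition state, H6-O5, H6-C6 and S7-S2 are about equally far along. The blind forecast that the transition state would be central holds: the transition state is central.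

B: Is there any further stage along the way?

A: The path has a single stage.

B: What happens to the charges on the two atoms that exchange the hydrogen?

A: The calculation assigns H6 with a charge of 0.14 e at the reactant end of the path and H6 with a charge of 0.24 e at the transition state. The oxygen partner has O5 with a charge of -0.81 e at the reactant end of the path and O5 with a charge of -0.65 e at the transition state.

B: That leaves the energies. What convention do they follow?

A: In this account, unless something else is named, barriers are counted from the reactant at its lowest located minimum and given in free energy (low modes after Grimme, 1 M), in the gas phase, at ωB97X-D/def2-TZVP//B3LYP-D3(BJ)/def2-SVP.

B: How do the two ends of the step compare?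

A: The calculation gives a reaction energy that comes to 1.8 kcal/mol in free energy (low modes after Grimme, 1 M) between the separate, relaxed molecules of the two sides at ωB97X-D/def2-TZVP//B3LYP-D3(BJ)/def2-SVP in the gas phase.

B: Does the surrounding medium move the barrier?

A: At B3LYP-D3(BJ)/def2-SVP, in electronic energy, the SMD (solvation model based on density) continuum model of acetonitrile in place of the gas phase moves the barrier, counted from the reactant at its lowest located minimum, by 0.2 kcal/mol: the two values count as about the same. Likewise, at B3LYP-D3(BJ)/def2-SVP, in electronic energy, the SMD (solvation model based on density) continuum model of toluene in place of the gas phase moves the barrier, counted from the reactant at its lowest located minimum, by 0.1 kcal/mol: the two values count as about the same.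

B: And how high is the barrier across the levels?

A: The barrier in free energy (low modes after Grimme, 1 M) above the reactant at its lowest located minimum in the gas phase, always with the saddle point and the minima on both sides as optimised at B3LYP-D3(BJ)/def2-SVP, comes to 13.0 kcal/mol at B3LYP-D3(BJ)/def2-SVP, 21.2 kcal/mol at B3LYP-D3(BJ)/def2-TZVP, 19.1 kcal/mol at M06-2X/6-31G(d), 23.7 kcal/mol at M06-2X/def2-TZVP and 25.7 kcal/mol at ωB97X-D/def2-TZVP. The blind forecast of 28.0 kcal/mol for the barrier in free energy (low modes after Grimme, 1 M) above the reactant at its lowest located minimum at ωB97X-D/def2-TZVP//B3LYP-D3(BJ)/def2-SVP in the gas phase turned out 2.3 kcal/mol too high.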